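One bond has to be made in `C[C:8](=[CH2:2])[CH-:1][N+:7]#[C:9]c1ccc(F)cc1>>C[C:8]1=[CH:1][N:7]=[C:9](c2ccc(F)cc2)[CH2:2]1`: C9-C2, joining the methylene end C2 to the carbon C9. None has to break outright.

As drawn, from left to right, this step is a 1,5-electrocyclisation of a C-vinyl nitrile ylide.

What else changes in the drawing? C8-C2 drops to a single bond, and C1-C8 rises to a double bond. C9-N7 is drawn triple on the left and double on the right. C1 carries one hydrogen and the formal negative charge, and N7 the formal positive charge. The fluorophenyl group stands on C9 and the methyl group on C8. The product is a neutral five-membered ring.

How close do the two ends of the new bond stand at the saddle point? The optimised structure has C9-C2 at 2.45 Å at the transition state, and the path closes with C9-C2 at 1.52 Å at the product end of the path.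

Bond orders settle how far each change has come, and the charges are IAO charges and the bond orders are of Wiberg's kind, in the IAO basis, at B3LYP-D3(BJ)/def2-SVP. For the new bond, the calculation finds a C9-C2 bond order of 0.31 at the transition state, and C9-C2 has covered 25% of the way to its product bond order. What of the bonds drawn differently on the two sides? The saddle point carries a C8-C2 bond order of 1.55, a C1-C8 bond order of 1.30 and a C9-N7 bond order of 1.85.

Does charge shift at the ends of the new bond? One end shows a charge of -0.06 e on C9 at the reactant end of the path and a charge of 0.02 e on C9 at the transition state. The other end shows a charge of -0.33 e on C2 at the reactant end of the path and a charge of -0.34 e on C2 at the transition state.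

Where does this point lie between reactant and product? The transition state is early, and the path has a single stage.

How high is the climb? Energies are given in electronic energy at ωB97X-D/def2-TZVP//B3LYP-D3(BJ)/def2-SVP in the gas phase, unless something else is named, and a barrier is counted from the reactant at its lowest located minimum. The ring closure has a barrier of 12.3 kcal/mol at ωB97X-D/def2-TZVP//B3LYP-D3(BJ)/def2-SVP in the gas phase, in electronic energy, above the reactant at its lowest located minimum.

Where does the step end? It ends with a -48.2 kcal/mol reaction energy at ωB97X-D/def2-TZVP//B3LYP-D3(BJ)/def2-SVP in the gas phase, in electronic energy, between the reactant and the product, each at its lowest located minimum.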